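Start with what hangs on the reacting atoms in this drawing: `C[c:2]1[n:11][n:3][cH:7][n:6][n:4]1.CC(C)[C:8](C)=[CH2:5]>>CC(C)[C@@:8]1(C)[C@@:2]2(C)[N:11]=[N:3][C@H:7]([N:6]=[N:4]2)[CH2:5]1`. The partner `C[c:2]1[n:11][n:3][cH:7][n:6][n:4]1` is a six-membered ring of four nitrogens and two carbons. Ring carbon C2 carries a methyl group and sits between N4 and N11. Ring carbon C7 carries only a hydrogen and sits between N3 and N6. On the alkene `[CH2:5]=[C:8](C)C(C)C`, C8 carries a methyl group and an isopropyl group, and C5 is a bare methylene end. The step drawn here, read from left to right, is a Diels-Alder reaction of an azine with an alkene. Two bonds form, C2-C8 and C7-C5. In the same step C8-C5 drops to a single bond, and N4-N6 and N11-N3 each rise to a double bond. Bond orders are Wiberg bond orders in the IAO basis.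

The forecaster reasoned that C7 would be the more electrophilic ring carbon because it bears only a hydrogen. It expected C5 to be the nucleophilic end of the alkene, since the two alkyl groups on C8 should push density that way. The forecaster concluded that C7 and C5 should make the first contact. The forecaster thought C2-C8 should trail, because it joins a methyl-bearing ring carbon to a carbon that becomes quaternary. It expected the ring methyl and the branched group on C8 to add to the barrier. The forecaster pictured one transition state with no intermediate on the way. It judged that this transition state should sit roughly midway along the path.

Now to the calculation. The setting, unless another is named: electronic energy, B3LYP-D3(BJ)/def2-SVP, the gas phase, with a barrier measured from the complex of the two partners. Take the two carbon pairs C2-C8 and C7-C5. 4% into the stretch of the path in which the bonds change, the electronic energy at B3LYP-D3(BJ)/def2-SVP in the gas phase stands at 7.8 kcal/mol above the complex of the two partners; C2-C8 is 2.82 Å long (bond order 0.04), C7-C5 is 2.56 Å long (0.07).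

Where does the transition state lie? The transition state is reached at 50% of the stretch of the path in which the bonds change. The blind forecast that the transition state would be central does not hold: judged by how far the bond changes have come, the transition state is early.

And how do the two new bonds compare at that point? At the transition state, C7-C5 is further along than C2-C8. The blind forecast that C7-C5 would change before C2-C8 along the path has the numbers leaning for it: they put C7-C5 ahead, though not by enough on every measure for a firm call. As for the course of the path, the forecast that the path would run in one stage holds: the path has a single stage.

Now the height of the climb. For the saddle point, the calculation finds a 22.2 kcal/mol barrier at ωB97M-V/def2-TZVP//B3LYP-D3(BJ)/def2-SVP in the gas phase, in electronic energy, above the complex of the two partners. Beside it stands an 18.9 kcal/mol barrier at B3LYP-D3(BJ)/def2-SVP in the gas phase, in electronic energy, above the complex of the two partners. The blind forecast of 24.0 kcal/mol for the barrier in electronic energy above the complex of the two partners at B3LYP-D3(BJ)/def2-SVP in the gas phase turned out 5.1 kcal/mol too high.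

Then look again at C2-C8 and C7-C5. 77% into the stretch of the path in which the bonds change, the electronic energy at B3LYP-D3(BJ)/def2-SVP in the gas phase stands at 8.8 kcal/mol above the complex of the two partners; C2-C8 is 2.10 Å long (bond order 0.59), C7-C5 is 1.65 Å long (0.85). From the point at 77% of that stretch the energy has 18.6 kcal/mol yet to fall to the minimum at the product end of the path. The calculation gives a -9.8 kcal/mol reaction energy at B3LYP-D3(BJ)/def2-SVP in the gas phase, in electronic energy, between the minima at the two ends of the path. On the same geometries the more reliable ωB97M-V/def2-TZVP gives this step a reaction energy of -15.3 kcal/mol.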